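`[CH3:8][C:5]#[C:1][CH:4]=[O:6]`

Two bonds define this step: C8-H8 breaks and O6-H8 forms. In the reactant `[CH3:8][C:5]#[C:1][CH:4]=[O:6]` the hydrogen H8 sits on the methyl carbon C8, which is joined to the alkyne carbon C5; C5 is triply bonded to C1, and C1 carries the aldehyde carbon C4 with its oxygen O6. In the product `[OH:6][CH:4]=[C:1]=[C:5]=[CH2:8]` the same hydrogen is found on O6, and the carbon chain is drawn as three cumulated double bonds running from C8 to C4.

The chain has to be redrawn along with the transfer. C8-C5 rises to a double bond. C5-C1 is drawn triple in the reactant and double in the product. C1-C4 rises to a double bond, and C4-O6 drops to a single bond. All six changes belong to the same step, and at the saddle point the reacting atoms form a ring of six atoms: H8, C8, C5, C1, C4 and O6.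

The saddle point and the minima on both sides of it were optimised at B3LYP-D3(BJ)/def2-SVP in the gas phase; every other level discussed below is a single point on those structures. How high is the climb for carrying H8 from one end of the chain to the other? What does the cumulated product cost against the reactant? And by how much does either number move when the level is changed?

As to convention, energies are given in electronic energy at B3LYP-D3(BJ)/def2-SVP in the gas phase, unless something else is named, and a barrier is counted from the minimum at the reactant end of the path. For the transfer of H8 the calculation gives a barrier of 59.8 kcal/mol in electronic energy above the minimum at the reactant end of the path at B3LYP-D3(BJ)/def2-SVP in the gas phase. For the change from reactant to product it gives a reaction energy of 13.5 kcal/mol in electronic energy between the minima at the two ends of the path at B3LYP-D3(BJ)/def2-SVP in the gas phase.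

Turning to the two single-point levels, the calculation gives a barrier of 62.7 kcal/mol in electronic energy above the minimum at the reactant end of the path at M06-2X/def2-TZVP//B3LYP-D3(BJ)/def2-SVP in the gas phase. As for the shift, set against B3LYP-D3(BJ)/def2-SVP, M06-2X/def2-TZVP//B3LYP-D3(BJ)/def2-SVP raises the barrier, counted from the minimum at the reactant end of the path, by 2.9 kcal/mol, both in electronic energy in the gas phase. The accompanying value for the two ends of the path is a reaction energy of 14.5 kcal/mol in electronic energy between the minima at the two ends of the path at M06-2X/def2-TZVP//B3LYP-D3(BJ)/def2-SVP in the gas phase.

The remaining level gives a barrier of 61.7 kcal/mol in electronic energy above the minimum at the reactant end of the path at ωB97M-V/def2-TZVP//B3LYP-D3(BJ)/def2-SVP in the gas phase. Here, set against B3LYP-D3(BJ)/def2-SVP, ωB97M-V/def2-TZVP//B3LYP-D3(BJ)/def2-SVP raises the barrier, counted from the minimum at the reactant end of the path, by 1.8 kcal/mol, both in electronic energy in the gas phase. For the product against the reactant the calculation gives a reaction energy of 16.7 kcal/mol in electronic energy between the minima at the two ends of the path at ωB97M-V/def2-TZVP//B3LYP-D3(BJ)/def2-SVP in the gas phase.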